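In `F[C@H:5]([F:9])[CH2:3][SiH3:8]>>[F:9][SiH3:8].F[CH:5]=[CH2:3]`, Si8-F9 has to be made, and Si8-C3 and C5-F9 have to be broken. As drawn, from left to right, this step is a four-centre beta-elimination of a 2-substituted ethylsilane.

On the left stands one molecule, 2,2-difluoroethylsilane, `F[CH:5]([F:9])[CH2:3][SiH3:8]`, built on a two-carbon chain. C3 is a methylene carbon that carries the silyl group, whose silicon is Si8. Its neighbour C5 carries two fluorines, F9 among them, and one hydrogen. Si8 carries three hydrogens beside its bond to C3. On the right stand two separate molecules. One is fluorosilane, `[F:9][SiH3:8]`, in which Si8 holds F9 and three hydrogens. The other is vinyl fluoride, `[CH2:3]=[CH:5]F`, in which C3-C5 rises to a double bond. In that alkene, C5 bears one fluorine and one hydrogen, and C3 is a methylene end with two hydrogens.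

All energies are electronic energies in the gas phase; one set of geometries, optimised at B3LYP-D3(BJ)/def2-SVP, serves both levels; reaction energies are differences between the separate, relaxed molecules of the two sides. From B3LYP/def2-SVP to B3LYP-D3(BJ)/def2-SVP this step's reaction energy goes from -2.6 kcal/mol to 0.9 kcal/mol, a shift of +3.5 kcal/mol; so the reaction energy changes sign with the level. Over 158 counted steps of this class, the shift has a median of +5.8 kcal/mol, eight of ten from +4.3 kcal/mol to +7.7 kcal/mol; this step, one of those counted, lies under that span. On a further step of the class, the class's rule gives its reaction energy at B3LYP-D3(BJ)/def2-SVP as the one at B3LYP/def2-SVP plus 5.8 kcal/mol, give or take 1.9 kcal/mol, as far as that span reaches from the median; what the margin covers is the shift's spread among the counted steps, not the error of either level. For this step the rule yields -2.6 kcal/mol plus 5.8 kcal/mol, that is 3.2 kcal/mol; the calculation at B3LYP-D3(BJ)/def2-SVP has 0.9 kcal/mol; the difference, 2.3 kcal/mol, is outside the margin. For steps of this kind the more reliable ωB97M-V/def2-TZVP puts the reaction energy about 5 kcal/mol lower than B3LYP-D3(BJ)/def2-SVP does, which would make it about -4 kcal/mol for this step. In electronic energy the step is therefore downhill, not uphill.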